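Student: Where does the top of the climb lie when this azomethine ylide meets the alkene, and how high is it?

Tutor: Take it patiently, and start at the reactant end of the path, with the two partners as they are drawn: `C[N+:6](=[CH2:3])[CH2-:7].CCC/[CH:2]=[CH:5]/C>>CCC[C@H:2]1[CH2:7][N:6](C)[CH2:3][C@@H:5]1C`. The step drawn here, read from left to right, is a 1,3-dipolar cycloaddition of an azomethine ylide to an alkene.

Read the left partner atom by atom. N6 carries a methyl group and the positive charge. It is joined to C3 by a double bond and to C7 by a single bond, and C7 is a methylene carbon with the negative charge. The three atoms C3, N6 and C7 make up the dipole, with N6 as its middle atom. In the other partner, C2 and C5 share the double bond; C2 bears a propyl group, C5 bears a methyl group, and each keeps one hydrogen.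

Now read across to the right side. C3 is bonded to C5, and C7 is bonded to C2, so a ring of five atoms closes, made of N6, C3, C5, C2 and C7. Two bonds form: C3-C5 and C7-C2. C3-N6 drops to a single bond, and C5-C2 drops to a single bond. N6 ends up neutral, with its methyl group still on it. The path followed here runs through the endo transition state, with the methyl group on C5 as the reference group.

Two conventions come in here. Unless something else is named, barriers are counted from the complex of the two partners and given in electronic energy, in the gas phase, at B3LYP-D3(BJ)/def2-SVP. By bond order is meant the Wiberg bond order in the IAO basis.

Look at the two pairs that must join, C3 with C5 and C7 with C2: 2% of the way along the stretch of the path in which the bonds change, the electronic energy at B3LYP-D3(BJ)/def2-SVP in the gas phase lies 1.4 kcal/mol above the complex of the two partners; C3-C5 measures 2.83 Å (bond order 0.08), C7-C2 measures 2.85 Å (0.08).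

Where does the transition state lie? The transition state comes at 34% of the stretch of the path in which the bonds change.

How high does it stand? The calculation finds a barrier of 3.7 kcal/mol at B3LYP-D3(BJ)/def2-SVP in the gas phase, in electronic energy, above the complex of the two partners. Beside that barrier stands a barrier of 5.8 kcal/mol at ωB97M-V/def2-TZVP//B3LYP-D3(BJ)/def2-SVP in the gas phase, in electronic energy, above the complex of the two partners.

How far have the bond changes come at that point? Judged by how far the bond changes have come at the transition state, 23% on average (under 40% early, over 60% late), the transition state is early; the per cent of the stretch says where it lies on the way, which is another measure. Along the path the bonds change in one stage.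

Turn again to C3 and C5, and to C7 and C2: 50% of the way along the stretch of the path in which the bonds change, the electronic energy at B3LYP-D3(BJ)/def2-SVP in the gas phase lies 1.2 kcal/mol above the complex of the two partners; C3-C5 measures 2.25 Å (bond order 0.46), C7-C2 measures 2.33 Å (0.44).

The point at 50% of that stretch is not the path's end: its energy stands 60.4 kcal/mol above the minimum at the product end of the path. For the step as drawn, the calculation gives a reaction energy of -59.2 kcal/mol at B3LYP-D3(BJ)/def2-SVP in the gas phase, in electronic energy, between the minima at the two ends of the path.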